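Two bonds have to be made in `CO[C:4]([CH:1]=[CH2:5])=[CH2:8].O=C1CC[CH:6]=[C:9]1Br>>CO[C:4]1=[CH:1][CH2:5][C@@H:6]2CCC(=O)[C@:9]2(Br)[CH2:8]1`: C5-C6 and C8-C9. Nothing is drawn as cut outright, but the double bonds have to move. C5-C1 drops to a single bond, C4-C8 drops to a single bond, and C6-C9 drops to a single bond, while C1-C4 rises to a double bond. In the drawing of the product, `CO[C:4]1=[CH:1][CH2:5][C@@H:6]2CCC(=O)[C@:9]2(Br)[CH2:8]1`, C4 keeps its methoxy group and now belongs to a new ring of six atoms; C9 keeps its bromine and stays joined to the carbonyl carbon of the five-membered ring. The step drawn here, read from left to right, is a Diels-Alder reaction.

In the calculation the saddle point is exo, and its reacting atoms form a ring of six. For anyone planning this reaction, the plain questions are these. How high is the barrier? Counted from where? How far does the figure move when the same geometries go to another level of theory? And where does the step end?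

Here the level is ωB97M-V/def2-TZVP//B3LYP-D3(BJ)/def2-SVP in the gas phase, energies are told in electronic energy and a barrier is measured from the separated molecules, save where something else is named. The saddle point carries a barrier that comes to 22.8 kcal/mol in electronic energy above the separated molecules at ωB97M-V/def2-TZVP//B3LYP-D3(BJ)/def2-SVP in the gas phase. But the two molecules also meet in a complex on the way in, and that minimum is a second place to start counting. Started from there, the same saddle point carries a barrier that comes to 28.0 kcal/mol in electronic energy above the complex of the two partners at ωB97M-V/def2-TZVP//B3LYP-D3(BJ)/def2-SVP in the gas phase. How far apart do the two zeros lie at the level of the geometries? Counted from the complex of the two partners the barrier in electronic energy at B3LYP-D3(BJ)/def2-SVP in the gas phase is 7.0 kcal/mol higher than counted from the separated molecules. Keep basis-set superposition in mind: with a double-zeta basis, partners that sit close use each other's basis functions, so the complex and the saddle point both come out a few kcal/mol too low relative to the separated molecules.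

Now hold the zero at the separated molecules and leave every geometry alone; only the method changes. With the saddle point and the minima on both sides kept as optimised at B3LYP-D3(BJ)/def2-SVP, the barrier in electronic energy above the separated molecules in the gas phase comes to 15.5 kcal/mol at B3LYP-D3(BJ)/def2-SVP, 27.9 kcal/mol at B3LYP/6-31G(d), 13.8 kcal/mol at PBE0-D3(BJ)/def2-SVP and 22.8 kcal/mol at ωB97M-V/def2-TZVP. Two of these figures can also be read against the level that made the geometries. Set against B3LYP-D3(BJ)/def2-SVP, B3LYP/6-31G(d)//B3LYP-D3(BJ)/def2-SVP raises the barrier, counted from the separated molecules, by 12.4 kcal/mol; both barriers are in electronic energy in the gas phase. Set against B3LYP-D3(BJ)/def2-SVP, PBE0-D3(BJ)/def2-SVP//B3LYP-D3(BJ)/def2-SVP lowers the barrier, counted from the separated molecules, by 1.7 kcal/mol; both barriers are in electronic energy in the gas phase.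

That leaves the end of the path, where the new ring is closed. The step shows a reaction energy of -35.3 kcal/mol in electronic energy between the minima at the two ends of the path at ωB97M-V/def2-TZVP//B3LYP-D3(BJ)/def2-SVP in the gas phase. The calculation also gives a reaction energy of -33.2 kcal/mol in electronic energy between the minima at the two ends of the path at B3LYP-D3(BJ)/def2-SVP in the gas phase.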